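The azimine `C/[N:8]=[N+:6](\C)[N-:5]C(=O)CC#N` is a chain of three nitrogen atoms. N8 at one end carries a methyl group, the middle atom N6 carries a methyl group and the formal positive charge, and N5 at the other end carries the formal negative charge and a carbonyl group, whose carbon bears a cyanomethyl group. Its partner `N#CC[C:9]#[CH:2]` has a terminal triple bond: C2 carries one hydrogen, and C9 carries a cyanomethyl group. The two molecules meet in `C/[N:8]=[N+:6](\C)[N-:5]C(=O)CC#N.N#CC[C:9]#[CH:2]>>C[N:8]1[N:6](C)[N:5](C(=O)CC#N)[CH:2]=[C:9]1CC#N`. The step drawn here, read from left to right, is a 1,3-dipolar cycloaddition of an azimine to an alkyne.

Two bonds form, N8-C9 and N5-C2. N8-N6 drops to a single bond, and C9-C2 drops to a double bond. The drawn product holds a ring of five atoms, N8, N6, N5, C2 and C9, and it carries no formal charges. At the saddle point, the reacting atoms form a ring of five atoms. That saddle point and the minima on both sides were optimised at B3LYP-D3(BJ)/def2-SVP, and each further level is a single point on those geometries.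

How high is the barrier on this step, and what does each level give for this one saddle point? What energy separates the two sides of the reaction? How far does each barrier lie from the one at the level of the geometry?

For what comes next, the level is B3LYP-D3(BJ)/def2-SVP in the gas phase and the energies are given in electronic energy, unless something else is named; a barrier is counted from the separated molecules. The optimisation level brings a barrier in electronic energy above the separated molecules at B3LYP-D3(BJ)/def2-SVP in the gas phase that comes to 4.5 kcal/mol. The first single point yields a barrier in electronic energy above the separated molecules at B3LYP/6-31G(d)//B3LYP-D3(BJ)/def2-SVP in the gas phase that comes to 12.9 kcal/mol. The second single point yields a barrier in electronic energy above the separated molecules at ωB97X-D/6-311+G(d,p)//B3LYP-D3(BJ)/def2-SVP in the gas phase that comes to 10.3 kcal/mol.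

Now the two sides of the reaction. The whole step comes with a reaction energy of -64.6 kcal/mol in electronic energy between the separate, relaxed molecules of the two sides at B3LYP-D3(BJ)/def2-SVP in the gas phase. The first single point brings a reaction energy of -56.5 kcal/mol in electronic energy between the separate, relaxed molecules of the two sides at B3LYP/6-31G(d)//B3LYP-D3(BJ)/def2-SVP in the gas phase. The second single point brings a reaction energy of -64.2 kcal/mol in electronic energy between the separate, relaxed molecules of the two sides at ωB97X-D/6-311+G(d,p)//B3LYP-D3(BJ)/def2-SVP in the gas phase.

There remain the barriers, each set against the level of the geometry. In the order used so far, going from B3LYP-D3(BJ)/def2-SVP to B3LYP/6-31G(d)//B3LYP-D3(BJ)/def2-SVP, in electronic energy in the gas phase, raises the barrier, counted from the separated molecules, by 8.5 kcal/mol. For the second single point, going from B3LYP-D3(BJ)/def2-SVP to ωB97X-D/6-311+G(d,p)//B3LYP-D3(BJ)/def2-SVP, in electronic energy in the gas phase, raises the barrier, counted from the separated molecules, by 5.8 kcal/mol.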